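`CC[N+:2](=[CH2:7])[O-:6].O=C1OC[CH:8]=[CH:4]1>>CC[N:2]1[CH2:7][C@@H:4]2C(=O)OC[C@@H:8]2[O:6]1` is the ethyl member, and `COC(=O)C[N+:2](=[CH2:7])[O-:6].O=C1OC[CH:8]=[CH:4]1>>COC(=O)C[N:2]1[CH2:7][C@H:4]2C(=O)OC[C@H:8]2[O:6]1` is the (methoxycarbonyl)methyl member. Read from left to right, both reactions drawn here are of one class: each is a 1,3-dipolar cycloaddition of a nitrone to an alkene. The single change between the two structures is the group on N2: an ethyl group in the ethyl member, and a (methoxycarbonyl)methyl group in the (methoxycarbonyl)methyl member, where a methylene carbon joins N2 to a methyl ester. Each nitrone is a chain of three atoms, with C7, a methylene end, double-bonded to the positively charged N2, and O6, which carries the negative charge, singly bonded to N2. The alkene partner is the same in both members: an unsaturated five-membered lactone whose ring double bond joins C4, the carbon next to the carbonyl group, to C8, the carbon next to the ring methylene. Two bonds form, C7-C4 and O6-C8, and the drawing marks none as broken; C7-N2 drops to a single bond, and C4-C8 drops to a single bond. The varied group sits on N2, an atom that forms no new bond and lies next to both C7 and O6, the atoms that do. Each product holds two five-membered rings sharing C4-C8: the new isoxazolidine ring of N2, C7, C4, C8 and O6, and the lactone ring. Two barriers that lie 1.0 kcal/mol or less apart count as too close to call; either member's barrier starts from the separated molecules; the energies at both levels rest on the geometries optimised at B3LYP-D3(BJ)/def2-SVP; all barriers here are electronic energies in the gas phase. At M06-2X/def2-TZVP the calculation gives 8.3 kcal/mol for the ethyl member and 7.0 kcal/mol for the (methoxycarbonyl)methyl member; the gap is 1.3 kcal/mol, and the lower barrier is the (methoxycarbonyl)methyl member's. The ethyl member's barrier stands at 7.6 kcal/mol and the (methoxycarbonyl)methyl member's at 6.3 kcal/mol at ωB97M-V/def2-TZVP, a gap of 1.3 kcal/mol with the (methoxycarbonyl)methyl member as the lower. The barriers move by -0.7 kcal/mol for the ethyl member and by -0.7 kcal/mol for the (methoxycarbonyl)methyl member between M06-2X/def2-TZVP and ωB97M-V/def2-TZVP: taken as the (methoxycarbonyl)methyl member's barrier less the ethyl member's, the gap is -1.3 kcal/mol before the change and after, no move to the tenth. Over 268 counted pairs, made of 330 reactions of this class, the sizes of the moves have these medians: 0.7 kcal/mol for a barrier, 0.2 kcal/mol for a gap; for eight of ten gaps the move is 0.5 kcal/mol or less; 170 of the pairs have a gap that is called at M06-2X/def2-TZVP: at ωB97M-V/def2-TZVP the order is kept in 159 of these, turned round in none and too close to call in 11; this pair is among those counted. As for a further pair of this class, the estimate of the gap at ωB97M-V/def2-TZVP is the gap at M06-2X/def2-TZVP, to within 0.5 kcal/mol in eight cases of ten; a single barrier is another matter: its median move, 0.7 kcal/mol, is at least twice the gap's, 0.2 kcal/mol; these numbers leave aside how near either level comes to the truth. Worked on this pair: a move of 0.0 kcal/mol, within the 0.5 kcal/mol that eight of ten keep; and the order stands: the lower barrier is the (methoxycarbonyl)methyl member's at M06-2X/def2-TZVP and at ωB97M-V/def2-TZVP.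

How often such an estimate holds was counted on some computed cases of the class; for further cases it may hold less often.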